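In `c1ccc([C:1]#[N+:5][CH2-:3])cc1.[CH2:7]=[CH2:8]>>c1ccc([C:1]2=[N:5][CH2:3][CH2:8][CH2:7]2)cc1`, a phenyl group sits on C1 of the first reactant, two hydrogens sit on C3 at the other end of its three-atom chain, and each carbon of the second reactant, C7 and C8, bears two hydrogens. The step drawn here, read from left to right, is a 1,3-dipolar cycloaddition of a nitrile ylide to an alkene. In the first reactant, C1 is bound to N5 by a triple bond, N5 carries a formal positive charge, and C3 carries a formal negative charge. The second reactant is ethene, with a double bond between C7 and C8. Two bonds form: C1-C7 joins the phenyl-bearing carbon to one end of the alkene, and C3-C8 joins the methylene end of the chain to the other. C7-C8 drops to a single bond. The carbon-nitrogen triple bond of the first reactant appears as a double bond in the product. Neither formal charge is present in the product, which holds a five-membered ring of four carbons and one nitrogen. The zero of every barrier is the separated molecules; nothing was optimised in a solvent model: the gas-phase geometries are kept, and the energy in such a model is computed on them as they are; barriers are told in electronic energy, at B3LYP-D3(BJ)/def2-SVP. From the gas phase to a conductor-like polarizable continuum model of toluene this step's barrier goes from 2.2 kcal/mol to 3.1 kcal/mol; that makes a shift of +0.9 kcal/mol. With 166 steps of this class counted, eight of ten shifts lie from +0.5 kcal/mol to +1.5 kcal/mol, around a median of +1.0 kcal/mol; this step, itself counted, lies within that span. If a further step of this class is in question, its barrier in the gas phase plus 1.0 kcal/mol stands for the one in the conductor-like model of toluene, plus or minus 0.5 kcal/mol, the farthest that the span runs from its median; the margin is as wide as the shift scatters in the class and says nothing of a model's accuracy. Carried out on this step, the rule gives 2.2 kcal/mol plus 1.0 kcal/mol, that is 3.2 kcal/mol, beside 3.1 kcal/mol computed in the conductor-like model of toluene, and that leaves 0.1 kcal/mol, inside the margin; without the 1.0 kcal/mol of the rule the gap is 0.9 kcal/mol.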